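`C[N-:3][N+:8]#[C:5]C(F)(F)F.FC(F)(F)Oc1ccc([C:1]#[N:7])cc1`

Five atoms, N3, N8, C5, N7 and C1, make up the ring of reacting atoms at the saddle point of this step: `C[N-:3][N+:8]#[C:5]C(F)(F)F.FC(F)(F)Oc1ccc([C:1]#[N:7])cc1>>C[n:3]1[n:8][c:5](C(F)(F)F)[n:7][c:1]1-c1ccc(OC(F)(F)F)cc1`. As drawn, from left to right, this step is a 1,3-dipolar cycloaddition of a nitrile imine to a cyano group. The nitrile imine, `C[N-:3][N+:8]#[C:5]C(F)(F)F`, is drawn as an open chain running from N3 through N8 to C5. N3 carries a methyl group and a formal negative charge. N8 carries a formal positive charge and stands in a triple bond to C5, and C5 carries a trifluoromethyl group. The partner, `FC(F)(F)Oc1ccc([C:1]#[N:7])cc1`, is a benzene ring with two substituents para to each other: a trifluoromethoxy group and a cyano group. The cyano group consists of C1, bonded to the benzene ring, and N7, joined to C1 by a triple bond. Two bonds form in the step. C5-N7 forms between the carbon end of the chain and the nitrogen of the cyano group. N3-C1 forms between the methylated nitrogen and the cyano carbon. The triple bonds C5-N8 and N7-C1 of the reactants are lost as such, and each stands as a ring bond in the product. That product, `C[n:3]1[n:8][c:5](C(F)(F)F)[n:7][c:1]1-c1ccc(OC(F)(F)F)cc1`, is a neutral triazole with a new five-membered ring, in which N3 bears the methyl group, C5 the trifluoromethyl group and C1 the benzene ring with its trifluoromethoxy group. Measured from the separated molecules, the two barriers share one level, B3LYP-D3(BJ)/def2-SVP in the gas phase, which also gave geometries and harmonic frequencies; in this class two molecules meet at the saddle point. The zero-point energy is the vibrational energy left at absolute zero; the saddle point's share less the starting point's is added to the electronic barrier. The correction of +0.4 kcal/mol carries this step's electronic barrier, 4.2 kcal/mol, to the barrier with zero-point energy, 4.6 kcal/mol. In the 48 steps counted for this class the median correction is +0.8 kcal/mol, four in five from +0.5 kcal/mol to +1.3 kcal/mol; this step's correction lies under that range. Once 0.8 kcal/mol was added, the electronic barrier came within the margin, 0.5 kcal/mol, of the barrier with zero-point energy in at least four of five counted steps; estimate a further step likewise. Tried on this step: 4.2 kcal/mol and 0.8 kcal/mol add up to 5.0 kcal/mol; the calculation gives 4.6 kcal/mol: 0.4 kcal/mol off, inside the margin; the margin is the greater distance from the median to an end of the range, so a step past the end nearer the median may still fall inside it.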